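Which groups sit on the reacting atoms? The step as drawn is `C[N-:3][N+:1]#[C:8]C(F)(F)F.C=CC[CH:6]=[CH2:7]>>C=CC[C@@H:6]1[C:8](C(F)(F)F)=[N:1][N:3](C)[CH2:7]1`. The step drawn here, read from left to right, is a 1,3-dipolar cycloaddition of a nitrile imine to an alkene.

What does the nitrile imine `C[N-:3][N+:1]#[C:8]C(F)(F)F` bring? Its reacting atoms are the chain N3, N1, C8. N3 bears a methyl group and the formal negative charge. N1 bears the formal positive charge and has no substituent. C8 bears the trifluoromethyl group, and a triple bond joins it to N1.

What does the diene `C=CC[CH:6]=[CH2:7]` bring? It has two terminal carbon-carbon double bonds, with one methylene group between them. The one that reacts is C6-C7. C7 is its methylene end, with two hydrogens. C6 bears one hydrogen and an allyl group, and the double bond of that allyl group is carried through the step unchanged.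

Which bonds change? Two bonds form. The new bond C8-C6 joins the trifluoromethyl-bearing carbon to the allyl-bearing carbon of the alkene. The new bond N3-C7 joins the methylated nitrogen to the methylene end. C6-C7 drops to a single bond, and C8-N1 drops from a triple to a double bond. At the saddle point the reacting atoms C6, C7, N3, N1 and C8 form a ring of five atoms.

What is new in the product `C=CC[C@H:6]1[CH2:7][N:3](C)[N:1]=[C:8]1C(F)(F)F`? It has a five-membered ring holding both nitrogens. The formal charges are gone. C6 is now a stereocentre, drawn as one configuration, with its hydrogen and the allyl group. C7 is a ring methylene, N3 keeps its methyl group, and C8 keeps the trifluoromethyl group.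

Counted from the complex of the two partners: electronic energies, gas phase, geometries from B3LYP-D3(BJ)/def2-SVP throughout. From the separated molecules this step's barrier at B3LYP-D3(BJ)/def2-SVP reads 1.8 kcal/mol; they first bind to a complex 6.7 kcal/mol below them, and from that complex the barriers here are counted. One caution: in a basis of this size each partner borrows the other's basis functions once the two are close, which lowers the complex and the transition state by a few kcal/mol against the separated molecules (basis-set superposition).

From B3LYP-D3(BJ)/def2-SVP to ωB97M-V/def2-TZVP this step's barrier goes from 8.5 kcal/mol to 11.3 kcal/mol: by +2.8 kcal/mol. Over 285 steps of the class, computed alike, that change has a median of +1.8 kcal/mol; its middle eight tenths run from +0.5 kcal/mol to +3.1 kcal/mol: this step lies inside that span. A next step of this class computed alike: its barrier at B3LYP-D3(BJ)/def2-SVP plus the class's median, give or take 1.3 kcal/mol, is what to expect at ωB97M-V/def2-TZVP: it held in eight of ten or more of these steps. For this step the sum is 10.3 kcal/mol and the barrier at ωB97M-V/def2-TZVP 11.3 kcal/mol: 1.0 kcal/mol apart, within the allowance; with nothing added the two barriers lie 2.8 kcal/mol apart; this step is itself among the 285 steps counted.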